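Which bonds have to be made and which broken, and between which labelled atoms, in `[CH:9]#[N+:1][NH-:2].C/[CH:8]=[CH:4]\CO>>C[C@H:8]1[CH:9]=[N:1][NH:2][C@H:4]1CO`?

The step drawn here, read from left to right, is a 1,3-dipolar cycloaddition of a nitrile imine to an alkene.

Two bonds form: C9-C8 and N2-C4. C9-N1 drops from a triple to a double bond, and C8-C4 drops to a single bond. Nothing is broken outright in the drawing.

What is the three-atom partner? It is a chain of C9, N1 and N2. C9 stands at one end, bears one hydrogen and is joined to N1 by the triple bond. N1, in the middle, carries a formal positive charge and no hydrogen. N2 stands at the other end, with one hydrogen and a formal negative charge.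

What is the other partner? It is a four-carbon alcohol with a cis double bond between C8 and C4. C8 bears one hydrogen and the methyl group. C4 bears one hydrogen and the hydroxymethyl group. The hydroxyl group stands beyond the reacting atoms.

Which end meets which carbon? C9, the carbon end of the chain, joins the methyl-bearing C8. N2, the nitrogen end, joins C4, the carbon with the hydroxymethyl group.

What is new in the product? A neutral five-membered ring runs through C8, C9, N1, N2 and C4, with no formal charge left on N1 or N2. C9 now bears its hydrogen, C8 and the double bond to N1. N2 bears its hydrogen, N1 and C4. C8 and C4 are drawn as stereocentres, each with its hydrogen and its original group.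

Both barriers are electronic energies in the gas phase, counted from the complex of the two partners, on geometries from B3LYP-D3(BJ)/def2-SVP. Counted from the separated molecules this step's barrier at B3LYP-D3(BJ)/def2-SVP is 1.0 kcal/mol: the two first bind to a complex 9.8 kcal/mol below them, and it is from that complex that the climb to the saddle point starts; so the barriers here count from it. One caution: in a basis of this size each partner borrows the other's basis functions once the two are close, which lowers the complex and the transition state by a few kcal/mol against the separated molecules (basis-set superposition).

This step's barrier reads 10.8 kcal/mol at B3LYP-D3(BJ)/def2-SVP and 13.4 kcal/mol at ωB97M-V/def2-TZVP, a move by +2.6 kcal/mol. Eight of ten of the 285 steps of its class computed alike show a move between +0.5 kcal/mol and +3.1 kcal/mol, with a median of +1.8 kcal/mol: this step lies inside that span. The barrier at B3LYP-D3(BJ)/def2-SVP with the class's median added came within 1.3 kcal/mol of the barrier at ωB97M-V/def2-TZVP in eight of ten or more of these steps: allow for as much on a next step of the class. This step's own sum, 12.6 kcal/mol, misses its barrier at ωB97M-V/def2-TZVP by 0.8 kcal/mol: within the allowance; without the median added the miss is 2.6 kcal/mol; this step is one of the 285 steps counted.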